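Which groups sit on the reacting atoms? The reaction as drawn is `COc1ccccc1[C:5]1=[C:7](Cl)[C@@H:4]2CC[C@H:9]1[C:1]2=[O:8]>>COc1ccccc1[C:5]1=[CH:9]CC[CH:4]=[C:7]1Cl.[C-:1]#[O+:8]`. C5 carries the methoxyphenyl group, C7 carries a chlorine, and a double bond joins these two atoms. C1 is a carbonyl carbon, double-bonded to O8 and singly bonded to the bridgehead carbons C4 and C9. Two methylene groups link those bridgeheads on the other side. The ring left behind in the product has six members.

What has to change? C4-C1 and C9-C1 break. C4-C7 and C5-C9 rise to a double bond, and C7-C5 drops to a single bond. C1 and O8 leave as carbon monoxide. As drawn, from left to right, this step is a cheletropic loss of carbon monoxide from a cyclic ketone to a diene.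

What could be guessed from the drawing alone? From the structures one would expect the tight angles at C1 to ease as the two bonds stretch. The forecaster reasoned that the aryl group on C5 and the chlorine on C7 should extend the conjugation of the forming diene. It thought the transition state and the product should both gain from that. The forecaster concluded that the barrier should sit below that of a plain ketone bridge. It reasoned that two single bonds to carbon would be traded for the strong third bond of carbon monoxide plus a new conjugated bond in the ring. It concluded that the net change should be downhill on the electronic surface.

Before any height means anything, the convention has to be fixed: the level is ωB97M-V/def2-TZVP//B3LYP-D3(BJ)/def2-SVP in the gas phase and the energies are given in electronic energy, unless something else is named; a barrier is counted from the reactant at its lowest located minimum. How high is the climb, then? The calculation finds a barrier in electronic energy above the reactant at its lowest located minimum at ωB97M-V/def2-TZVP//B3LYP-D3(BJ)/def2-SVP in the gas phase that comes to 39.8 kcal/mol. On the height of this climb, the blind forecast of 31.0 kcal/mol for the barrier in electronic energy above the reactant at its lowest located minimum at ωB97M-V/def2-TZVP//B3LYP-D3(BJ)/def2-SVP in the gas phase lies 8.8 kcal/mol under the calculated value.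

Is that the only honest figure for the same saddle point? Taking in the zero-point term, one arrives at a barrier in electronic energy with zero-point energy above the reactant at its lowest located minimum at ωB97M-V/def2-TZVP//B3LYP-D3(BJ)/def2-SVP in the gas phase that comes to 36.9 kcal/mol. Enthalpy is the next kind to ask about, and it brings a barrier in enthalpy above the reactant at its lowest located minimum at ωB97M-V/def2-TZVP//B3LYP-D3(BJ)/def2-SVP in the gas phase that comes to 37.5 kcal/mol. For free energy the harmonic treatment yields a barrier in free energy (harmonic, 1 atm) above the reactant at its lowest located minimum at ωB97M-V/def2-TZVP//B3LYP-D3(BJ)/def2-SVP in the gas phase that comes to 36.0 kcal/mol. How much hangs on the soft vibrations? Treating the low modes after Grimme yields a barrier in free energy (low modes after Grimme, 1 atm) above the reactant at its lowest located minimum at ωB97M-V/def2-TZVP//B3LYP-D3(BJ)/def2-SVP in the gas phase that comes to 36.4 kcal/mol.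

One choice remains open. The standard state says at what pressure or concentration each dissolved species is taken to stand when its free energy is quoted. On the molar footing the harmonic treatment has a barrier in free energy (harmonic, 1 M) above the reactant at its lowest located minimum at ωB97M-V/def2-TZVP//B3LYP-D3(BJ)/def2-SVP in the gas phase that comes to 36.0 kcal/mol. The low-mode treatment on that footing has a barrier in free energy (low modes after Grimme, 1 M) above the reactant at its lowest located minimum at ωB97M-V/def2-TZVP//B3LYP-D3(BJ)/def2-SVP in the gas phase that comes to 36.4 kcal/mol.

And where does the count begin? Every figure so far starts from the reactant at its lowest located minimum. The reactant end of the path offers another zero. The same saddle point stands at a barrier in electronic energy above the minimum at the reactant end of the path at ωB97M-V/def2-TZVP//B3LYP-D3(BJ)/def2-SVP in the gas phase that comes to 39.4 kcal/mol.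

Where does the step lead? The step has a reaction energy in electronic energy between the separate, relaxed molecules of the two sides at ωB97M-V/def2-TZVP//B3LYP-D3(BJ)/def2-SVP in the gas phase that comes to 9.4 kcal/mol. The blind forecast of -21.0 kcal/mol for the reaction energy in electronic energy between the separate, relaxed molecules of the two sides at ωB97M-V/def2-TZVP//B3LYP-D3(BJ)/def2-SVP in the gas phase lies 30.4 kcal/mol under the calculated value. The path has a reaction energy in electronic energy between the minima at the two ends of the path at ωB97M-V/def2-TZVP//B3LYP-D3(BJ)/def2-SVP in the gas phase that comes to 7.2 kcal/mol. The geometry level has a reaction energy in electronic energy between the minima at the two ends of the path at B3LYP-D3(BJ)/def2-SVP in the gas phase that comes to 9.3 kcal/mol.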